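Start with the molecule as drawn, `C[C:8](=[O:5])/[C:2](C)=[C:9](\C)O`. C8 is a ketone carbon: it carries a methyl group and the double bond to O5. Next to it stands C2, which bears a methyl group and is doubly bonded to C9. C9 in turn carries a methyl group and a hydroxyl group. So the four reacting atoms form a chain, O5 to C8 to C2 to C9, with two double bonds at its ends and a single bond in the middle.

The product is `C[C:8]12[O:5][C:2]1(C)[C:9]2(C)O`. To get there, C9-C8 forms and C2-O5 forms. The C8-O5 bond drops to a single bond, and C9-C2 drops to a single bond as well. The C8-C2 link stays and becomes the shared edge of two three-membered rings, one holding O5 and one holding C9. Every ring carbon keeps its methyl group, and the hydroxyl group stays on C9.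

Two questions come up at once. How close have the chain ends come to their new partners at the saddle point? And how do the two ring closures share the motion?

On the geometry, the optimised structure has C9-C8 at 1.76 Å and C2-O5 at 2.03 Å at the transition state. For scale, the finished bonds are C9-C8 at 1.51 Å at the product end of the path and C2-O5 at 1.45 Å.

Distances alone do not tell how much bonding is there. For what comes next, by bond order is meant the Wiberg bond order in the IAO basis, by charge the IAO charge, at B3LYP-D3(BJ)/def2-SVP. By that count, the bond order of C9-C8 at the transition state, 0.60, is larger than that of C2-O5, 0.49. The two old double bonds appear as C9-C2 with a bond order of 1.08 at the transition state and C8-O5 with a bond order of 1.19. Counted against the whole change, on average the two forming bonds stand at 58% of their change in bond order. Where does that place the saddle point between the two ends? By the calculation's own measure, this is a central transition state, and along the path the bonds change in one stage.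

What does the atom motion across the top look like? The vibrational analysis shows a single imaginary frequency of 808i cm-1, and of the stretching of the two forming bonds in the imaginary mode, C9-C8 makes up 69%.

Does charge shift along the chain on the way up? At C2 the calculation finds -0.13 e on C2 at the reactant end of the path and then 0.15 e on C2 at the transition state. At O5 the values are -0.44 e on O5 at the reactant end of the path and -0.51 e on O5 at the transition state.

Now the cost. For the energies, the level is ωB97M-V/def2-TZVP//B3LYP-D3(BJ)/def2-SVP in the gas phase and the energies are given in electronic energy, unless something else is named; a barrier is counted from the minimum at the reactant end of the path. How high is the climb to this four-atom ring of reacting atoms? The computed profile has a barrier of 98.1 kcal/mol in electronic energy above the minimum at the reactant end of the path at ωB97M-V/def2-TZVP//B3LYP-D3(BJ)/def2-SVP in the gas phase. And where does the step end? The bicyclic product comes with a reaction energy of 54.6 kcal/mol in electronic energy between the minima at the two ends of the path at ωB97M-V/def2-TZVP//B3LYP-D3(BJ)/def2-SVP in the gas phase.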